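Two small molecules meet here, and their substituents can be read directly from the drawing. In the alkyne `[CH:7]#[C:8]OC`, the carbon C8 carries a methoxy group through its oxygen, while the terminal carbon C7 carries its own hydrogen and nothing else. The two ends of the triple bond therefore differ as drawn, one bearing oxygen and the other hydrogen. In the borane `[BH:4](OC1CC1)OC1CC1`, the boron B4 carries three atoms: the oxygens of two cyclopropyloxy groups and the hydrogen H4.

The whole step is drawn as `CO[C:8]#[CH:7].C1CC1O[BH:4]OC1CC1>>CO/[CH:8]=[CH:7]/[B:4](OC1CC1)OC1CC1`. As drawn, from left to right, this step is a hydroboration of an alkyne by a free monomeric borane, boron and hydrogen adding to one side over four centres.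

In the drawn product, the former H4 stands on C8, the carbon that keeps the methoxy group, and B4 stands on C7, keeping both cyclopropyloxy groups. Three bonds must therefore change: C7-B4 forms, C8-H4 forms and B4-H4 breaks. C7 and C8 stay joined, drawn triple on the left and double on the right. What the drawing leaves open is how these three bonds share the path, and where along it the barrier stands.

By bond order is meant the Wiberg bond order in the IAO basis. The setting, unless another is named: electronic energy, B3LYP-D3(BJ)/def2-SVP, the gas phase; a barrier is measured from the complex of the two partners.

Where does the transition state lie? 39% of the stretch of the path in which the bonds change lies before the transition state. The atoms to look at there are C7, B4, C8 and H4. At 39% of the stretch of the path in which the bonds change the electronic energy at B3LYP-D3(BJ)/def2-SVP in the gas phase is 28.8 kcal/mol above the complex of the two partners, with C7-B4 at 1.72 Å (bond order 0.63), C8-H4 at 1.76 Å (0.16), B4-H4 at 1.29 Å (0.69).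

How high does the transition state stand? It comes to a barrier of 28.8 kcal/mol at B3LYP-D3(BJ)/def2-SVP in the gas phase, in electronic energy, above the complex of the two partners, beside a barrier of 28.8 kcal/mol at ωB97M-V/def2-TZVP//B3LYP-D3(BJ)/def2-SVP in the gas phase, in electronic energy, above the complex of the two partners.

How far have the three bonds come at that point? At the transition state the three forming and breaking bonds stand, on average, at 35% of their change in bond order; under 40% counts as early and over 60% as late, so it is early; the per cent of the stretch measures something else, the place on the way. And how does C7-B4 stand there against the other two bonds? C7-B4 is further along than C8-H4 at the transition state, and at the transition state, C7-B4 is further along than B4-H4.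

Do the bonds change together or one after the other? Along the path C7-B4 changes before C8-H4, and along the path C7-B4 changes before B4-H4. Where does each bond reach its midpoint? C7-B4 is half changed at 31% of the stretch of the path in which the bonds change, C8-H4 is half changed at 50% of that stretch, and B4-H4 is half changed at 48% of that stretch. Along the path the bonds change in one stage.

Then the eye turns once more to H4, to B4, and to C7 and C8. At 97% of the stretch of the path in which the bonds change the electronic energy at B3LYP-D3(BJ)/def2-SVP in the gas phase is 18.9 kcal/mol below the complex of the two partners, with C7-B4 at 1.57 Å (bond order 0.93), C8-H4 at 1.11 Å (0.90), B4-H4 at 2.13 Å (0.02).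

The path goes on beyond the point at 97% of that stretch: the energy there is still 34.3 kcal/mol above the minimum at the product end of the path. The calculation gives a reaction energy of -53.2 kcal/mol at B3LYP-D3(BJ)/def2-SVP in the gas phase, in electronic energy, between the minima at the two ends of the path.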